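Let us begin with what stands on the board, `C[C@@:7]1(c2ccc(Cl)cc2)[CH:2]=[CH:3][CH2:8][S:4]1(=O)=O`. The ring of this molecule has five atoms. Going round it from sulfur, we meet S4, C7, C2, C3 and C8, and then S4 again. S4 carries two oxygens besides its two ring carbons. C7 has four different neighbours: S4, C2, a methyl group and a chlorophenyl group. C8 is a methylene carbon with two hydrogens, joined to S4 and C3. C2 and C3 each bear one hydrogen, and the double bond of the ring joins them. C7 holds both groups and C8 holds neither.

Now the bonds. C7-S4 breaks and C8-S4 breaks, and S4 leaves with its two oxygens as `O=S=O`. C7-C2 rises to a double bond, C3-C8 rises to a double bond, and C2-C3 drops to a single bond. That list is common to the two paths, and each path is one step from the one reactant.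

Where, then, do the paths part? They part in the name of the new double bond between C7 and C2. C2 has C3 and a hydrogen on it, and C7 has the methyl group and the chlorophenyl group. On the Z-alkene path the chlorophenyl group ends up cis to C3, and the diene is `[CH2:8]=[CH:3]/[CH:2]=[C:7](/C)c1ccc(Cl)cc1`. On the E-alkene path the methyl group ends up cis to C3, and the diene is `C=C/C=C(\C)c1ccc(Cl)cc1`.

What would one expect from these drawings alone? The forecaster pictured the diene being born curled up with its two ends held near the departing sulfur. It reasoned that the group cis to C3 would point into that curl and would be pressed against the hydrogens on C8. The forecaster judged that a compact methyl group would tolerate that place, and that a flat chlorophenyl ring would tolerate it poorly. On the Z-alkene path the chlorophenyl group would be forced inward, and that should raise the barrier. On the E-alkene path it would rotate outward into open space, and the methyl group should take the inner place. The forecaster expected that the E-alkene path would have the lower barrier.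

The level is ωB97M-V/def2-TZVP//B3LYP-D3(BJ)/def2-SVP in the gas phase and the energies are given in electronic energy, unless something else is named; a barrier is counted from the reactant at its lowest located minimum. Concerning the two barriers, the blind forecast that the E-alkene path would have the lower barrier does not hold: the barrier in electronic energy above the reactant at its lowest located minimum at ωB97M-V/def2-TZVP//B3LYP-D3(BJ)/def2-SVP in the gas phase on the E-alkene path, 32.3 kcal/mol, and that on the Z-alkene path, 31.8 kcal/mol, are about the same.

Let us take the gap between the two saddle points on its own. The barrier in electronic energy above the reactant at its lowest located minimum at ωB97M-V/def2-TZVP//B3LYP-D3(BJ)/def2-SVP in the gas phase of the Z-alkene path and that of the E-alkene path lie 0.5 kcal/mol apart, which counts as about the same. The Z-alkene path and the E-alkene path lie too close to name a winner.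

What do the two transition states look like from the inside? We go back to the two breaking bonds, C7-S4 and C8-S4, and to the three atoms they touch. By bond order is meant the Wiberg bond order in the IAO basis, by charge the IAO charge, at B3LYP-D3(BJ)/def2-SVP. Where each path stands along the way is our next question. The transition state is central in both paths. Bond by bond and atom by atom, the two paths are about the same in the mean share of their change in bond order that the two breaking bonds have made, the charge on C7, the charge on C8, the charge on S4 and the synchronicity, all at the transition state.

Now we look past the saddle point to the separate products, the two dienes, each with its sulfur dioxide. The calculation gives a reaction energy on the Z-alkene path of 14.0 kcal/mol in electronic energy between the separate, relaxed molecules of the two sides at ωB97M-V/def2-TZVP//B3LYP-D3(BJ)/def2-SVP in the gas phase. Beside it stands a reaction energy on the E-alkene path of 14.3 kcal/mol in electronic energy between the separate, relaxed molecules of the two sides at ωB97M-V/def2-TZVP//B3LYP-D3(BJ)/def2-SVP in the gas phase. Side by side, the reaction energy in electronic energy between the separate, relaxed molecules of the two sides at ωB97M-V/def2-TZVP//B3LYP-D3(BJ)/def2-SVP in the gas phase on the E-alkene path, 14.3 kcal/mol, and that on the Z-alkene path, 14.0 kcal/mol, are about the same.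

One more pair of barriers belongs on the board. The barrier in electronic energy above the reactant at its lowest located minimum at B3LYP-D3(BJ)/def2-SVP in the gas phase on the E-alkene path, 17.7 kcal/mol, and that on the Z-alkene path, 17.9 kcal/mol, are about the same.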